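`[CH:7]#[N+:1][O-:5].COC(=O)[C:4](OC(C)=O)=[CH2:6]`

The ring in which the bonds change has five atoms: C7, N1 and O5 from one molecule, C4 and C6 from the other. The molecule holding C7, N1 and O5 is `[CH:7]#[N+:1][O-:5]`, a chain of three heavy atoms. C7 carries one hydrogen and a triple bond to N1, N1 carries a formal positive charge, and O5, singly bonded to N1, carries a formal negative charge. C7 and O5 are the two ends of this chain, and no other group sits on it. The molecule holding C4 and C6 is `COC(=O)[C:4](OC(C)=O)=[CH2:6]`. Its carbon-carbon double bond joins C4 to C6. C6 is a methylene end with two hydrogens and no other group. C4 holds both substituents: a methyl ester group, attached through its carbonyl carbon, and an acetate group, attached through an oxygen atom.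

The reaction as drawn is `[CH:7]#[N+:1][O-:5].COC(=O)[C:4](OC(C)=O)=[CH2:6]>>COC(=O)[C@:4]1(OC(C)=O)[CH:7]=[N:1][O:5][CH2:6]1`. C7-C4 forms on one side of the ring and O5-C6 forms on the other. In the same step C4-C6 drops to a single bond, and C7-N1, a triple bond as drawn in the reactant, is a double bond as drawn in the product. The formal charges on N1 and O5 are absent from the product.

The product is `COC(=O)[C@:4]1(OC(C)=O)[CH:7]=[N:1][O:5][CH2:6]1`, a neutral five-membered ring with one nitrogen and one oxygen side by side. Going round it, C7 still bears its hydrogen. C4, its neighbour, bears the methyl ester group and the acetate group and no hydrogen, and it is a stereocentre, drawn with one configuration. C6 remains a methylene group, lying between C4 and the ring oxygen O5. N1 carries no substituent. The ester and acetate groups leave the reaction attached to C4, just as they entered it.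

This reaction's class has a card, which rests on 48 reactions of our own computing; each is, as drawn, a 1,3-dipolar cycloaddition of a nitrile oxide to an alkene, and has a path that joins its two ends; all of them are computed here along the path that bonds the substituted carbon of the alkene to the carbon end of the dipole, pair a nitrile oxide with a 1,1-disubstituted alkene, and vary in the group on the nitrile oxide's carbon and in the group on the acrylate carbon that bears the ester. A barrier counts from the separated molecules; all energies are electronic, at ωB97M-V/def2-TZVP//B3LYP-D3(BJ)/def2-SVP in the gas phase. The card's barriers have a median of 11.9 kcal/mol; eight of ten lie between 9.2 kcal/mol and 14.7 kcal/mol. The card's test on itself: each member is left out in turn and given the median of the others; the mean absolute error is 1.8 kcal/mol, and 58% of the estimates lie within two kcal/mol. Left out in its turn, this reaction is given 11.8 kcal/mol. Computed for this reaction itself, the barrier is 15.2 kcal/mol. That lies over the upper end of the span of the card's middle eight tenths. The estimate is 3.4 kcal/mol too low; this miss is larger than the card's mean error, 1.8 kcal/mol. At the saddle point, C7-C4 measures 2.20 Å to 2.29 Å in eight of ten of the card's reactions, 2.24 Å by the card's estimate and 2.25 Å in the calculation; O5-C6 measures 2.11 Å to 2.25 Å in eight of ten of the card's reactions, 2.20 Å by the card's estimate and 2.16 Å in the calculation. By how far its bonds have changed, this is an early transition state.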